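`C[C:3](=[O:1])[O:7][CH2:2][CH2:5]c1cccc(C#N)c1>>C[C:3]([OH:1])=[O:7].N#Cc1cccc([CH:5]=[CH2:2])c1`

`C[C:3](=[O:1])[O:7][CH2:2][CH2:5]c1ncco1>>C[C:3]([OH:1])=[O:7].c1coc([CH:5]=[CH2:2])n1`

The two reactions shown share their class: either one, taken from left to right as drawn, is an ester pyrolysis (syn elimination of an acid from a carboxylic or carbonic ester).

The single change between the two structures is the group on C5: a 3-cyanophenyl ring in the 3-cyanophenyl member, an oxazol-2-yl ring in the oxazol-2-yl member. On the left-hand side of each reaction stands one molecule, an acetate ester. Its carbonyl carbon C3 carries the doubly bonded O1 and the ester oxygen O7; O7 is bonded to the methylene carbon C2, and C2 to C5, which bears H5 and the varied group. On the right-hand side stand two molecules: acetic acid, identical in both members, and an alkene that differs between them by the varied group. The bond changes are the same in both reactions. New on the right-hand side is H5-O1; gone are H5-C5 and C2-O7. C5-C2 rises to a double bond, O7-C3 rises to a double bond, and C3-O1 drops to a single bond. The acid holds C3, O1, O7 and H5; the alkene holds C2 and C5. The varied group sits on C5 on both sides: directly on an atom whose bonds change, and next to C2.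

The same structures, those optimised at B3LYP-D3(BJ)/def2-SVP, are used at both levels; lower means further towards the negative; at 1.0 kcal/mol or less apart, two reaction energies are too close to call; gas phase and electronic energy are common to the four reaction energies; one definition serves both members: right-hand side less left-hand side, taken between the separate, relaxed molecules of the two sides. Taken at B3LYP/def2-SVP, the reaction energy is 12.2 kcal/mol in the 3-cyanophenyl member's case and 12.7 kcal/mol in the oxazol-2-yl member's: too close to call, the difference being 0.5 kcal/mol. The 3-cyanophenyl member's reaction energy at B3LYP-D3(BJ)/def2-SVP amounts to 18.7 kcal/mol, the oxazol-2-yl member's to 17.4 kcal/mol: a difference of 1.3 kcal/mol, and the oxazol-2-yl member lies lower. Run the oxazol-2-yl member's reaction forwards and the 3-cyanophenyl member's backwards, on paper: the energy of that exchange is the oxazol-2-yl member's reaction energy less the 3-cyanophenyl member's. From B3LYP/def2-SVP to B3LYP-D3(BJ)/def2-SVP, +6.5 kcal/mol is the shift of the 3-cyanophenyl member's reaction energy and +4.7 kcal/mol that of the oxazol-2-yl member's; with its sign, the difference is +0.5 kcal/mol before and -1.3 kcal/mol after the change, 1.8 kcal/mol apart. For 156 counted pairs from 168 reactions of the class, this change of level shifts a reaction energy by 4.5 kcal/mol and the difference within a pair by 0.3 kcal/mol, median sizes; in eight pairs out of ten the difference changes by at most 1.0 kcal/mol; for the 85 pairs that can be ranked at B3LYP/def2-SVP, the ranking at B3LYP-D3(BJ)/def2-SVP is the same in 77, reversed in none and too close to call in 8; this pair is one of the pairs counted for the class. If a further pair from the class is to be judged, estimate the difference at B3LYP-D3(BJ)/def2-SVP by the one at B3LYP/def2-SVP; eight times out of ten the two lie within 1.0 kcal/mol; the ranking is kept in 77 of 85 ranked pairs; single reaction energies are shifted at least twice as much, 4.5 kcal/mol against 0.3 kcal/mol in the median; the accuracy of either level is not what these counts test. Held against that rule, this pair's difference changes by 1.8 kcal/mol, outside the rule's 1.0 kcal/mol; and a ranking is possible at B3LYP-D3(BJ)/def2-SVP (the oxazol-2-yl member lower) but not at B3LYP/def2-SVP.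

How often such an estimate holds was counted on some computed cases of the class; for further cases it may hold less often.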